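We start at the board with what sits on the reacting atoms: `[CH:7]#[N+:4][NH-:6].C1CC[C:3](C2OCCO2)=[CH:9]C1>>C1CC[C@:3]2(C3OCCO3)[NH:6][N:4]=[CH:7][C@@H:9]2C1`. On the left, C7 carries one hydrogen and a triple bond to N4, which bears the formal positive charge, and N6 carries one hydrogen and the formal negative charge. On the right, C3 sits in a six-membered ring and also carries a second ring of five atoms, attached through the carbon between its two oxygens. Its double-bond partner C9 carries one hydrogen and a ring methylene group. Two bonds form, C7-C9 and N6-C3, while C9-C3 drops to a single bond and C7-N4 drops to a double bond. The new ring holds five atoms: C3, C9, C7, N4 and N6.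

The step drawn here, read from left to right, is a 1,3-dipolar cycloaddition of a nitrile imine to an alkene.

What should such a step cost? The forecaster reasoned that a double bond with three substituents would react slower than a terminal one. It expected the barrier to sit somewhat above those of simple alkenes with this dipole. It thought the high energy of the poorly stabilized dipole would keep that barrier in check. The forecaster reasoned that two pi bonds would go and two sigma bonds would come in their place. It assumed that the dipole would lose its charge separation. It expected the fused product to give back part of the gain, and it still expected a net release of energy.

Here we fix the terms: what follows is electronic energy at ωB97M-V/def2-TZVP on geometries from B3LYP-D3(BJ)/def2-SVP in the gas phase, with each barrier counted from the separated molecules, wherever nothing else is named. The calculation gives the step a 9.7 kcal/mol barrier above the separated molecules, in electronic energy at ωB97M-V/def2-TZVP//B3LYP-D3(BJ)/def2-SVP in the gas phase. The blind forecast of 12.0 kcal/mol for the barrier in electronic energy above the separated molecules at ωB97M-V/def2-TZVP//B3LYP-D3(BJ)/def2-SVP in the gas phase proved 2.3 kcal/mol too high.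

Now the zero of the count. The two partners meet in a complex at the reactant end of the path, and that minimum is a starting point of its own. The same saddle point carries a 17.8 kcal/mol barrier above the complex of the two partners, in electronic energy at ωB97M-V/def2-TZVP//B3LYP-D3(BJ)/def2-SVP in the gas phase. The distance between the two zeros has a number of its own at the level of the geometry. Counted from the complex of the two partners the barrier in electronic energy at B3LYP-D3(BJ)/def2-SVP in the gas phase is 11.8 kcal/mol higher than counted from the separated molecules. Keep basis-set superposition in mind: with a double-zeta basis, partners that sit close use each other's basis functions, so the complex and the saddle point both come out a few kcal/mol too low relative to the separated molecules.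

Next we keep the structures and change the method. Level after level on the same structures (the saddle point and the minima on both sides, from B3LYP-D3(BJ)/def2-SVP), the barrier in electronic energy above the separated molecules in the gas phase reads 5.2 kcal/mol at B3LYP-D3(BJ)/def2-SVP, 11.2 kcal/mol at M06-2X/def2-TZVP, 5.0 kcal/mol at PBE0-D3(BJ)/def2-SVP, 9.7 kcal/mol at ωB97X-D/6-311+G(d,p) and 9.7 kcal/mol at ωB97M-V/def2-TZVP. We now take each move away from the level of the geometry in turn. Going from B3LYP-D3(BJ)/def2-SVP to M06-2X/def2-TZVP//B3LYP-D3(BJ)/def2-SVP, in electronic energy in the gas phase, raises the barrier, counted from the separated molecules, by 6.0 kcal/mol. In the same way, going from B3LYP-D3(BJ)/def2-SVP to ωB97X-D/6-311+G(d,p)//B3LYP-D3(BJ)/def2-SVP, in electronic energy in the gas phase, raises the barrier, counted from the separated molecules, by 4.5 kcal/mol. For the last of these moves, going from B3LYP-D3(BJ)/def2-SVP to PBE0-D3(BJ)/def2-SVP//B3LYP-D3(BJ)/def2-SVP, in electronic energy in the gas phase, moves the barrier, counted from the separated molecules, by 0.2 kcal/mol: the two values count as about the same.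

Where does the step lead? The path shows a reaction energy of -60.7 kcal/mol between the minima at the two ends of the path, in electronic energy at ωB97M-V/def2-TZVP//B3LYP-D3(BJ)/def2-SVP in the gas phase. The same path shows a reaction energy of -52.0 kcal/mol between the minima at the two ends of the path, in electronic energy at B3LYP-D3(BJ)/def2-SVP in the gas phase. The step also has a reaction energy of -68.8 kcal/mol between the separate, relaxed molecules of the two sides, in electronic energy at ωB97M-V/def2-TZVP//B3LYP-D3(BJ)/def2-SVP in the gas phase. The blind forecast of -45.0 kcal/mol for the reaction energy in electronic energy between the separate, relaxed molecules of the two sides at ωB97M-V/def2-TZVP//B3LYP-D3(BJ)/def2-SVP in the gas phase proved 23.8 kcal/mol too high.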